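`COC(=O)[C:6]1=[C:3](CC#N)[CH2:4][S:2](=O)(=O)[CH2:7]1`

Student: When people quote "the barrier" for this loss of sulfur dioxide, which number do they actually mean?

Tutor: Let us start from the drawing, with the ring on the left. S2 carries two oxygens and stands between the methylene carbons C4 and C7. C4 is joined to C3, which bears the cyanomethyl group. C7 is joined to C6, which bears the methyl ester group, and a double bond links C3 and C6. The ring has five members. As drawn, the whole step is `COC(=O)[C:6]1=[C:3](CC#N)[CH2:4][S:2](=O)(=O)[CH2:7]1>>COC(=O)[C:6]([C:3](CC#N)=[CH2:4])=[CH2:7].O=[S:2]=O`.

As drawn, from left to right, this step is a cheletropic loss of sulfur dioxide from a 3-sulfolene to a diene.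

C4-S2 and C7-S2 break, and the sulfur leaves with its two oxygens. C4-C3 rises to a double bond, C6-C7 rises to a double bond, and C3-C6 drops to a single bond.

Now to your question. We are talking about one saddle point, yet its height can be quoted in several ways. Which kind of energy is being quoted? Which level of theory stands behind it? We can take these two questions in turn, and we need a fixed convention to begin from.

What follows is electronic energy at ωB97M-V/def2-TZVP on geometries from B3LYP-D3(BJ)/def2-SVP in the gas phase wherever nothing else is named, with each barrier counted from the reactant at its lowest located minimum.

On that footing, the calculation gives a barrier of 34.8 kcal/mol in electronic energy above the reactant at its lowest located minimum at ωB97M-V/def2-TZVP//B3LYP-D3(BJ)/def2-SVP in the gas phase.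

Let us walk through the kinds of energy, one at a time. The next kind brings a barrier of 32.9 kcal/mol in electronic energy with zero-point energy above the reactant at its lowest located minimum at ωB97M-V/def2-TZVP//B3LYP-D3(BJ)/def2-SVP in the gas phase. Enthalpy comes out as a barrier of 33.2 kcal/mol in enthalpy above the reactant at its lowest located minimum at ωB97M-V/def2-TZVP//B3LYP-D3(BJ)/def2-SVP in the gas phase. For free energy, the harmonic treatment yields a barrier of 32.3 kcal/mol in free energy (harmonic, 1 atm) above the reactant at its lowest located minimum at ωB97M-V/def2-TZVP//B3LYP-D3(BJ)/def2-SVP in the gas phase. The treatment of the low modes changes the figure, and here we find a barrier of 32.5 kcal/mol in free energy (low modes after Grimme, 1 atm) above the reactant at its lowest located minimum at ωB97M-V/def2-TZVP//B3LYP-D3(BJ)/def2-SVP in the gas phase.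

One choice remains on the free-energy side. The standard state is the reference concentration or pressure at which each species is taken when its free energy is quoted. With the concentration reference, the harmonic figure is a barrier of 32.3 kcal/mol in free energy (harmonic, 1 M) above the reactant at its lowest located minimum at ωB97M-V/def2-TZVP//B3LYP-D3(BJ)/def2-SVP in the gas phase. The low-mode figure on that reference is a barrier of 32.5 kcal/mol in free energy (low modes after Grimme, 1 M) above the reactant at its lowest located minimum at ωB97M-V/def2-TZVP//B3LYP-D3(BJ)/def2-SVP in the gas phase.

Now for the second question, where the structures stay untouched and only the method of computing the energy changes. Keeping the structures of the saddle point and of the minima on both sides as B3LYP-D3(BJ)/def2-SVP gave them, the barrier in electronic energy above the reactant at its lowest located minimum in the gas phase is 21.2 kcal/mol at B3LYP-D3(BJ)/def2-SVP, 29.0 kcal/mol at PBE0-D3(BJ)/def2-SVP, 34.5 kcal/mol at PBE0-D3(BJ)/def2-TZVP, 30.5 kcal/mol at ωB97X-D/def2-SVP and 34.8 kcal/mol at ωB97M-V/def2-TZVP.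

You can also read each alternative as a shift against the level of the geometries. Take the first hybrid method on the small basis set. Going from B3LYP-D3(BJ)/def2-SVP to PBE0-D3(BJ)/def2-SVP//B3LYP-D3(BJ)/def2-SVP, in electronic energy in the gas phase, raises the barrier, counted from the reactant at its lowest located minimum, by 7.8 kcal/mol. The same method on the triple-zeta basis set is next. Going from B3LYP-D3(BJ)/def2-SVP to PBE0-D3(BJ)/def2-TZVP//B3LYP-D3(BJ)/def2-SVP, in electronic energy in the gas phase, raises the barrier, counted from the reactant at its lowest located minimum, by 13.3 kcal/mol. Then comes the range-separated method. Going from B3LYP-D3(BJ)/def2-SVP to ωB97X-D/def2-SVP//B3LYP-D3(BJ)/def2-SVP, in electronic energy in the gas phase, raises the barrier, counted from the reactant at its lowest located minimum, by 9.3 kcal/mol.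

So when someone quotes a barrier, ask for its kind of energy and its level. Finally, where does the step lead?

The path ends with a 0.0 kcal/mol reaction energy in electronic energy between the minima at the two ends of the path at B3LYP-D3(BJ)/def2-SVP in the gas phase.

The step has a 12.2 kcal/mol reaction energy in electronic energy between the minima at the two ends of the path at ωB97M-V/def2-TZVP//B3LYP-D3(BJ)/def2-SVP in the gas phase.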